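`CCC[C@@:4]1([C:6](C)=O)[CH:5]=[CH:1][CH:9]=[CH:2]1`

The bonds to make and break, C6-C5 and C6-C4, are read off `CCC[C@@:4]1([C:6](C)=O)[CH:5]=[CH:1][CH:9]=[CH:2]1>>CCC[C:4]1=[CH:2][CH:9]=[CH:1][C@H:5]1[C:6](C)=O`. As drawn, from left to right, this step is a [1,5]-sigmatropic shift of an acyl group around a cyclopentadiene ring. Note to self: draw the reactant out and walk around the ring. It has five carbons, in the order C4, C5, C1, C9, C2 and back to C4. C4 is the one saturated ring carbon, and it is quaternary: besides its ring neighbours C5 and C2, it carries a propyl chain and an acetyl group. The acetyl group is attached through its carbonyl carbon, C6, which also bears a methyl group and the oxygen. C5, C1, C9 and C2 each carry one hydrogen. The two ring double bonds are C5-C1 and C9-C2, and C1-C9 is the single bond that links them. C4-C2 is a single bond as well.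

Now the changes. C6 is the migrating atom, and C5, the atom it attaches to, is a ring neighbour of C4. C6-C5 forms. C6-C4 breaks. The acetyl group keeps all its own atoms, and no hydrogen changes place. In the ring, C4-C2 rises to a double bond. C1-C9 rises to a double bond too. C5-C1 drops to a single bond. C9-C2 drops to a single bond as well.

What is new in the product: C5 is now the saturated ring carbon, bearing the acetyl group and its hydrogen, and C4 is now a doubly bonded ring carbon that bears the propyl chain. The drawn stereocentre is C5 in the product; C4 in the reactant carries a stereo mark only because the labels tell its two identical ring arms apart.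

Barriers from the reactant at its lowest located minimum, in electronic energy, in the gas phase, on geometries optimised at B3LYP-D3(BJ)/def2-SVP. From M06-2X/def2-TZVP to ωB97M-V/def2-TZVP this step's barrier goes from 19.7 kcal/mol to 21.6 kcal/mol: by +1.9 kcal/mol. The class's own record, 136 steps computed alike: a median move of +1.6 kcal/mol, eight of ten from +1.2 kcal/mol to +1.9 kcal/mol: this step lies at the upper edge of that span. Add the class's median to a barrier at M06-2X/def2-TZVP: in eight of ten or more of these steps the sum lay within 0.4 kcal/mol of the barrier at ωB97M-V/def2-TZVP; on a next step of the class allow for as much. For this step the sum is 21.3 kcal/mol and the barrier at ωB97M-V/def2-TZVP 21.6 kcal/mol: 0.3 kcal/mol apart, within the allowance; with nothing added the two barriers lie 1.9 kcal/mol apart; this step is one of the 136 steps counted.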